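`Clc1ccccc1/[CH:2]=[CH:6]\[CH2:8][O:4][CH:7]=[CH2:1]`

C1-C2 forms and O4-C8 breaks: a new carbon-carbon bond joins the two ends of a chain of six atoms, and the carbon-oxygen bond in the middle of that chain is lost in the same step. C7-O4 rises to a double bond and C8-C6 rises to a double bond, while C1-C7 drops to a single bond and C6-C2 drops to a single bond. The whole change is written `Clc1ccccc1/[CH:2]=[CH:6]\[CH2:8][O:4][CH:7]=[CH2:1]>>Clc1ccccc1[C@H:2]([CH2:1][CH:7]=[O:4])[CH:6]=[CH2:8]`.

The reactant, `[CH2:1]=[CH:7][O:4][CH2:8]/[CH:6]=[CH:2]\c1ccccc1Cl`, is an open-chain ether. Its oxygen, O4, links two carbon fragments. On one side stands C7, which carries one hydrogen and is doubly bonded to C1, a methylene end. On the other side stands C8, a methylene carbon attached to C6, and C6 is doubly bonded to C2. C6 and C2 each carry one hydrogen. C2 also bears an aromatic ring, a benzene ring with a chlorine atom on the carbon adjacent to the point of attachment. As drawn, this ring and C8 stand on the same side of the double bond between C6 and C2. The chlorine-bearing ring is the one substituent on the six-atom chain. At the transition state, C1, C2, C6, C8, O4 and C7 form a ring of six atoms with the shape of a chair.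

The product, `[CH2:8]=[CH:6][C@@H:2]([CH2:1][CH:7]=[O:4])c1ccccc1Cl`, is again open-chain, and it is an aldehyde. O4 is now the carbonyl oxygen on C7, and C7 keeps its hydrogen. C1 has become a methylene carbon between C7 and C2. C2 is now a saturated stereocentre, drawn with one defined configuration, and it carries a hydrogen, C1, C6 and the aromatic ring, which stays on C2 with its chlorine on the same ring carbon. C6 and C8 make up a new terminal alkene, with C8 as its methylene end.

This reaction's class has a card, which rests on 51 reactions of our own computing; each is, as drawn, a Claisen-type [3,3]-sigmatropic rearrangement of an allyl vinyl or allyl aryl ether, sulfide or amine, and has a path that joins its two ends; all of them are computed here along the path that passes through a chair-shaped saddle point, start from a 6-substituted allyl vinyl ether, and vary in the (Z) group on the end carbon of the allyl part. Energies are electronic energies at ωB97M-V/def2-TZVP//B3LYP-D3(BJ)/def2-SVP in the gas phase; a barrier counts from the minimum at the reactant end of the path. The card's barriers have a median of 32.1 kcal/mol; eight of ten lie between 31.1 kcal/mol and 34.0 kcal/mol. How far such an estimate carries, the members show: left out in turn and given the median of the others, they are missed by 1.0 kcal/mol on the mean; for 96% of them the estimate lies within two kcal/mol. This reaction's own estimate, made without it, is 32.1 kcal/mol. Calculated, the barrier is 34.7 kcal/mol. Among the card's barriers this one lies over the upper end of the span that holds eight of ten. The estimate missed by 2.6 kcal/mol, too low; that is larger than the card's mean error of 1.0 kcal/mol. At the saddle point, for C1-C2 the card's middle eight tenths run from 2.35 Å to 2.44 Å, the card's estimate is 2.40 Å, the calculated length 2.42 Å; for O4-C8 the card's middle eight tenths run from 1.90 Å to 2.01 Å, the card's estimate is 1.96 Å, the calculated length 1.98 Å. By how far its bonds have changed, this is a central transition state.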